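`CC(O)[C:7](=O)[C:4](=[O:1])[N:9](C)C`

Three bonds between labelled atoms are redrawn in this step: N9-C7 forms, C7-C4 breaks and N9-C4 breaks. The starting molecule is `CC(O)[C:7](=O)[C:4](=[O:1])[N:9](C)C`. In it the carbonyl carbon C4 stands between the ketone carbon C7 and the dimethylamino nitrogen N9, and it carries the oxygen O1. Cutting C4 free of both neighbours releases it, with O1, as carbon monoxide, `[O+:1]#[C-:4]`. The nitrogen N9 then takes the vacated place on C7, and what remains is the amide `CC(O)[C:7](=O)[N:9](C)C`. The methyl-bearing carbinol carbon next to C7 keeps its hydroxyl group and all its bonds throughout. At the saddle point C4, C7 and N9 form a three-membered ring of reacting atoms, while O1 lies outside that ring, attached to C4.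

The saddle point and the minima on both sides of it were optimised at B3LYP-D3(BJ)/def2-SVP, and every other level enters as a single point on those geometries. Two things are open. How high is the barrier for pushing a nitrogen across from one carbon to its neighbour while carbon monoxide leaves? And by how much does that number differ when these structures are evaluated at another level? A convention is needed for the energies: what follows is electronic energy at B3LYP-D3(BJ)/def2-SVP in the gas phase wherever nothing else is named, with each barrier counted from the minimum at the reactant end of the path.

The shifts come ahead of the barriers. Leaving out the dispersion term while keeping the basis set is one change of level: going from B3LYP-D3(BJ)/def2-SVP to B3LYP/def2-SVP//B3LYP-D3(BJ)/def2-SVP, in electronic energy in the gas phase, raises the barrier, counted from the minimum at the reactant end of the path, by 1.2 kcal/mol. The other change of level replaces both functional and basis set: going from B3LYP-D3(BJ)/def2-SVP to ωB97M-V/def2-TZVP//B3LYP-D3(BJ)/def2-SVP, in electronic energy in the gas phase, moves the barrier, counted from the minimum at the reactant end of the path, by 0.0 kcal/mol, which counts as about the same.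

The barriers themselves are taken in the same order of levels. The geometry's own level yields a barrier of 61.2 kcal/mol in electronic energy above the minimum at the reactant end of the path at B3LYP-D3(BJ)/def2-SVP in the gas phase. The single points with the dispersion term left out yield a barrier of 62.4 kcal/mol in electronic energy above the minimum at the reactant end of the path at B3LYP/def2-SVP//B3LYP-D3(BJ)/def2-SVP in the gas phase. For the remaining level the calculation finds a barrier of 61.2 kcal/mol in electronic energy above the minimum at the reactant end of the path at ωB97M-V/def2-TZVP//B3LYP-D3(BJ)/def2-SVP in the gas phase.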